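Let us put the two reactions side by side on the board and read off what sits where. The hydrogen member is `C[C:3](C[CH2:4][OH:9])=[O:8]>>C[CH:3](C[CH:4]=[O:9])[OH:8]`, the vinyl member is `C=C[CH:4](C[C:3](C)=[O:8])[OH:9]>>C=C[C:4](C[CH:3](C)[OH:8])=[O:9]`. In both, a keto group at C3 and a hydroxyl-bearing carbon C4 are held apart by one methylene group. C3 carries a methyl group in both. Between reactant and product, C4-H4 breaks and C3-H4 forms, O9-H9 breaks and O8-H9 forms. The six reacting atoms make a ring at the saddle point. The one thing we change is the group on C4, an atom that gives up a bond: a hydrogen in one case, a vinyl group in the other.

What would one say from the drawings alone? The forecaster pictured H4 bridging the two carbons like a hydride, and it reasoned that C4 would take on partial carbonyl and cationic character. The forecaster argued that anything stabilising such a centre at C4 should bring the saddle point down. With only hydrogen on C4, it thought nothing would support the developing carbonyl. With vinyl on C4, the forecaster expected that character to spread into the neighbouring double bond, and it judged that the more favourable energetics of the step should help as well. The forecaster assumed the added size of the vinyl group would not offset this.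

Now we need energies, and the convention is this: what follows is electronic energy at B3LYP-D3/TZVP in the gas phase wherever nothing else is named, with each barrier counted from the reactant as the data set optimised it on its own. The energies are the RGD1 data set's own, at B3LYP-D3/TZVP; the set assigned each saddle point to its reaction with a trained classifier and reports no path followed from any of them at a DFT level; bond orders and charges are ours, at B3LYP-D3(BJ)/def2-SVP on the data set's geometries. On the two barriers: the blind forecast that the vinyl member would have the lower barrier holds: the barrier in electronic energy at B3LYP-D3/TZVP in the gas phase (above the reactant as the data set optimised it on its own) for the hydrogen member, 60.0 kcal/mol, is higher than that for the vinyl member, 54.0 kcal/mol. The calculation gives the difference directly: the barrier in electronic energy at B3LYP-D3/TZVP in the gas phase (above the reactant as the data set optimised it on its own) of the vinyl member lies 6.0 kcal/mol below that of the hydrogen member. On the size of that gap: the blind forecast of 6.0 kcal/mol for the gap by which the vinyl member would lie below the other, both barriers taken in electronic energy at B3LYP-D3/TZVP in the gas phase (above the reactant as the data set optimised it on its own), came out exactly right, which counts as a hit. For the two sides of each step the calculation finds that the reaction energy in electronic energy at B3LYP-D3/TZVP in the gas phase (between the molecules of the two sides, each as the data set optimised it on its own) for the vinyl member, -3.9 kcal/mol, is lower than that for the hydrogen member, 6.4 kcal/mol.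

Next we look at each saddle point, bond by bond, and for that we note that the bond orders are of Wiberg's kind, in the IAO basis, at B3LYP-D3(BJ)/def2-SVP on the data set's geometries. The varied group stands on C4. We ask about C4-H4 to begin with: the share of its change in bond order that C4-H4 has made at the transition state of the vinyl member, 64%, is larger than that at the transition state of the hydrogen member, 45%. Its counterpart at the other carbon is C3-H4, where the share of its change in bond order that C3-H4 has made at the transition state of the hydrogen member, 35%, is smaller than that at the transition state of the vinyl member, 53%. Then the two bonds to H9 between the oxygens: the share of its change in bond order that O9-H9 has made at the transition state of the vinyl member, 28%, is smaller than that at the transition state of the hydrogen member, 74%, and the share of its change in bond order that O8-H9 has made at the transition state of the vinyl member, 27%, is smaller than that at the transition state of the hydrogen member, 73%.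

Within each member we can set the hydride-like pair against the proton pair. For the hydrogen member, at the transition state of the hydrogen member, O9-H9 is further along than C4-H4, and at the transition state of the hydrogen member, C3-H4 is less advanced than O8-H9. For the vinyl member, at the transition state of the vinyl member, C4-H4 is further along than O9-H9, and at the transition state of the vinyl member, O8-H9 is less advanced than C3-H4. Averaged over the four bonds, the mean share of their change in bond order that the four forming and breaking bonds have made at the transition state of the hydrogen member, 57%, is larger than that at the transition state of the vinyl member, 43%; for the position the calculation says that the transition state is central in both members. On how evenly the bonds change, the synchronicity at the transition state of the hydrogen member, 0.80, and that at the transition state of the vinyl member, 0.76, are about the same.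

Which of these shares goes with the barrier in this pair?

In this pair the lower barrier in electronic energy at B3LYP-D3/TZVP in the gas phase goes with the smaller share of its change in bond order that O8-H9 has made at the transition state.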